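A forecaster sitting down with this step could see the two structures, the bonds that change, the level and the medium, and it could see no number from the calculation. This is the drawing it had: `C[Si](C)(C)[C:9](=[CH2:3])[CH2:4][S@:2](C)=[O:1]>>C[Si](C)(C)[C:9]([CH2:3][O:1][S:2]C)=[CH2:4]`. As drawn, from left to right, this step is a [2,3]-sigmatropic rearrangement of an allylic sulfoxide or selenoxide (the Mislow-Evans type).

Read it the way you would read any scheme on a whiteboard. In the reactant, sulfur carries its oxygen, a methyl group and the methylene carbon C4. C4 is joined to C9, and C9 carries the trimethylsilyl group and the terminal methylene carbon C3. As drawn, C3-O1 forms and C4-S2 breaks. C3-C9 drops to a single bond, C9-C4 rises to a double bond and S2-O1 drops to a single bond. In the product, the oxygen sits between C3 and sulfur, and the methyl group stays on sulfur. At the transition state, the reacting atoms form a ring of five atoms.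

The forecaster reasoned that the shift needed no separation of charge. It thought the silicon group on C9 would do little to the barrier, since that carbon would change neither partner. It assumed the methyl on sulfur would be a spectator. The forecaster concluded that the barrier should be the usual one for such a shift. The forecaster argued that the sulfoxide should be more stable than its isomer, so the step should run uphill. It reasoned that an uphill step should put the transition state on the product side of the midpoint. It expected a late transition state, with both bonds well past that midpoint. The forecaster reasoned that bonds to sulfur were long and fixed its distance for C4-S2 on that. It reasoned from the final length of the product bond for C3-O1.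

Now to the optimised structures, starting at the sulfur end. The path opens with C4-S2 at 1.89 Å at the reactant end of the path. The saddle point has C4-S2 at 2.45 Å at the transition state. The forecast of 2.40 Å for C4-S2 was 0.05 Å too short, which counts as a hit.

The oxygen end comes next. The path closes with C3-O1 at 1.44 Å at the product end of the path, and the saddle point has C3-O1 at 2.07 Å at the transition state. The forecast of 2.05 Å for C3-O1 was 0.02 Å too short, which counts as a hit.

How far have the bonds come at that point? By bond order is meant the Wiberg bond order in the IAO basis, by charge the IAO charge, at B3LYP-D3(BJ)/def2-SVP. Along the path the bonds change in one stage. The saddle point carries C3-O1 with a bond order of 0.36 at the transition state and C4-S2 with a bond order of 0.38. The ring also carries C9-C4 with a bond order of 1.43, C3-C9 with a bond order of 1.46 and S2-O1 with a bond order of 1.17. C3-O1 has covered 36% of the way to its product bond order, and C4-S2 has covered 53% of the way to its product bond order. At the transition state, C4-S2 is further along than C3-O1. The two forming and breaking bonds have made 45% of their change in bond order on average at the transition state. The blind forecast that the transition state would be late does not hold: the transition state is central.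

Charges are worth a look at the sulfur-oxygen unit. The calculation has S2 with a charge of 1.03 e at the reactant end of the path and O1 with a charge of -0.86 e. Then come S2 with a charge of 0.68 e at the transition state and O1 with a charge of -0.69 e. At the carbon ends, the path opens with C3 with a charge of -0.26 e at the reactant end of the path and C4 with a charge of -0.37 e. Then we have C3 with a charge of -0.15 e at the transition state and C4 with a charge of -0.27 e.

Energy is the last question. Energies are given in electronic energy at ωB97M-V/def2-TZVP//B3LYP-D3(BJ)/def2-SVP in the gas phase, unless something else is named, and a barrier is counted from the minimum at the reactant end of the path. Between the two isomers the calculation puts a -0.4 kcal/mol reaction energy in electronic energy between the minima at the two ends of the path at ωB97M-V/def2-TZVP//B3LYP-D3(BJ)/def2-SVP in the gas phase. Then there is the climb to the saddle point. The barrier in electronic energy above the minimum at the reactant end of the path in the gas phase, always with the saddle point and the minima on both sides as optimised at B3LYP-D3(BJ)/def2-SVP, comes to 12.6 kcal/mol at B3LYP-D3(BJ)/def2-SVP, 14.0 kcal/mol at B3LYP-D3(BJ)/6-31G(d), 19.0 kcal/mol at M06-2X/6-31G(d), 24.0 kcal/mol at M06-2X/def2-TZVP and 24.7 kcal/mol at ωB97M-V/def2-TZVP. The blind forecast of 23.0 kcal/mol for the barrier in electronic energy above the minimum at the reactant end of the path at ωB97M-V/def2-TZVP//B3LYP-D3(BJ)/def2-SVP in the gas phase was 1.7 kcal/mol too low, which counts as a hit. In solution an allylic sulfoxide is as a rule more stable than its sulfenate, so that rearrangement usually runs slightly uphill.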